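`C[C:9](=[CH2:2])[CH-:1][N+:6](c1cc(F)cc(F)c1)=[CH2:4]`

Two groups stand on the chain in this step: N6 carries a benzene ring with two fluorines set meta to each other, and C9 carries a methyl group, as drawn in `C[C:9](=[CH2:2])[CH-:1][N+:6](c1cc(F)cc(F)c1)=[CH2:4]>>C[C:9]1=[CH:1][N:6](c2cc(F)cc(F)c2)[CH2:4][CH2:2]1`. As drawn, from left to right, this step is a 1,5-electrocyclisation of a C-vinyl azomethine ylide. The reactant is an open chain, neutral overall, with a formal plus charge on N6 and a formal minus charge on C1. C1 bears one hydrogen and stands between N6 and C9. At one end of the chain, C4 is a methylene end, double-bonded to N6. At the other end, C2 is a methylene end, double-bonded to C9. C2 and C4 each bear two hydrogens and no other group. The product is a five-membered ring holding one nitrogen, and it has no formal charges. The new bond is C4-C2, which joins the two methylene ends. The step breaks no bond outright. N6-C4 drops to a single bond, and C9-C2 drops to a single bond. C1-C9 rises to a double bond, which places the methyl group on an alkene carbon of the ring. The other alkene carbon, C1, is bonded directly to N6, the ring nitrogen that bears the fluorinated benzene ring. A reaction energy is the difference between the reactant and the product, each at its lowest located minimum; all energies are electronic energies in the gas phase; the two levels differ in how the energy is computed, not in the structures: the geometries are those of B3LYP-D3(BJ)/def2-SVP. At B3LYP-D3(BJ)/def2-SVP this step's reaction energy is -48.6 kcal/mol; at B3LYP-D3(BJ)/def2-TZVP it is -44.8 kcal/mol: the reaction energy shifts by +3.8 kcal/mol. In this class, with 124 steps counted, the median shift is +2.9 kcal/mol, with eight of ten between +2.3 kcal/mol and +3.9 kcal/mol; among those counted, this step lies inside that span. For a further step of this class, the class's rule gives that step's reaction energy at B3LYP-D3(BJ)/def2-TZVP as the one at B3LYP-D3(BJ)/def2-SVP plus 2.9 kcal/mol; 1.0 kcal/mol is the margin, that span's farthest reach from its median; that margin is on the change of level alone. On this step: -48.6 kcal/mol plus 2.9 kcal/mol gives -45.7 kcal/mol, against -44.8 kcal/mol at B3LYP-D3(BJ)/def2-TZVP, 0.9 kcal/mol away, inside the margin.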